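I start where the forecaster started: with the drawn structures and nothing else. The reactant is `CC(=O)N/[CH:2]=[CH:1]\[O:9][CH2:6][CH:3]=[CH2:5]`. An oxygen, O9, joins a vinyl part and an allyl part. C1 and C2 are the vinyl carbons, and C2 carries the acetamido nitrogen. C6, C3 and C5 are the allyl carbons, with C6 on the oxygen. The product is `CC(=O)N[C@@H:2]([CH2:5][CH:3]=[CH2:6])[CH:1]=[O:9]`. I read off the changes. C2-C5 forms. O9-C6 breaks. C1-O9 rises to a double bond, which gives the aldehyde. C6-C3 rises to a double bond, which gives the terminal alkene. C2-C1 drops to a single bond, and C3-C5 drops to a single bond. Six atoms take part, and they close a ring at the transition state, in a chair.

Now the forecaster's reasoning, kept short. The forecaster reasoned that the shift would run through the cyclic array without the two bonds keeping pace. It reasoned that the carbon-oxygen bond would give way more readily, on the mistaken premise that the oxygen lone pairs should steady a positive charge growing on the allyl carbon; the oxygen is leaving that carbon, and it is the allyl double bond that would steady such a charge. The developing carbonyl was thought to help on the same side. The forecaster concluded that the breaking bond would be clearly stretched from its resting length, while the forming bond would still be long. For the barrier, the forecaster assumed a reference value for the unsubstituted ether. It reasoned that the nitrogen lone pair would push density into the vinyl part and, probably mistakenly, that this would make the carbon that bonds a readier partner; the push from a nitrogen on C2 goes mainly to C1, not to C2 itself. The forecaster thought that the acetyl group would temper this push, so the barrier should come down from the reference only in part. In the forecaster's view the saddle point should lie about midway along the path.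

I move on to the calculation, geometry first. I take the breaking bond. The starting minimum has O9-C6 at 1.42 Å at the reactant end of the path. The optimised saddle point has O9-C6 at 2.00 Å at the transition state. The forecast of 1.95 Å for O9-C6 is 0.05 Å shorter than the calculated value and counts as a hit. Then the new carbon-carbon bond. At the saddle point I find C2-C5 at 2.49 Å, and the path ends with C2-C5 at 1.55 Å at the product end of the path. On this distance, the blind forecast of 2.25 Å for C2-C5 at the transition state is 0.24 Å shorter than the calculated value.

The saddle point itself needs a check. The vibrational analysis shows a single imaginary frequency of 348i cm-1. I ask what moves in that mode. O9-C6 makes up 64% of the stretching of the two forming and breaking bonds in the imaginary mode.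

Next question: how far has each bond come? One convention before I go on: charges are IAO charges and bond orders are Wiberg bond orders in the IAO basis, at B3LYP-D3(BJ)/def2-SVP. For the two main bonds I note O9-C6 with a bond order of 0.39 at the transition state and C2-C5 with a bond order of 0.23. Put as progress, O9-C6 has covered 59% of the way to its product bond order. For its partner, C2-C5 has covered 24% of the way to its product bond order. The four bonds around the ring come next. I find C1-O9 with a bond order of 1.40 and C6-C3 with a bond order of 1.41. The other pair shows C2-C1 with a bond order of 1.44 and C3-C5 with a bond order of 1.55. As one figure for the pair that forms and breaks, on average the two forming and breaking bonds stand at 41% of their change in bond order. Where does that put the saddle point on the path? The blind forecast that the transition state would be central holds: the transition state is central.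

I commit to that and turn to the energies. Here too a convention comes in: energies are given in electronic energy at ωB97M-V/def2-TZVP//B3LYP-D3(BJ)/def2-SVP in the gas phase, unless something else is named, and a barrier is counted from the minimum at the reactant end of the path. The end of the path I take before the climb. The rearrangement has a reaction energy in electronic energy between the minima at the two ends of the path at ωB97M-V/def2-TZVP//B3LYP-D3(BJ)/def2-SVP in the gas phase that comes to -18.3 kcal/mol. Does the medium touch the barrier? For the polar case, going from the gas phase to the SMD (solvation model based on density) continuum model of acetonitrile at B3LYP-D3(BJ)/def2-SVP, in electronic energy, moves the barrier, counted from the reactant at its lowest located minimum, by 0.1 kcal/mol, which counts as about the same. Now the climb on the geometry's own functional, which is a 22.2 kcal/mol barrier in electronic energy above the minimum at the reactant end of the path at B3LYP-D3(BJ)/def2-SVP in the gas phase. A second functional gives a 29.0 kcal/mol barrier in electronic energy above the minimum at the reactant end of the path at M06-2X/6-311+G(d,p)//B3LYP-D3(BJ)/def2-SVP in the gas phase. The reference method yields a 28.6 kcal/mol barrier in electronic energy above the minimum at the reactant end of the path at ωB97M-V/def2-TZVP//B3LYP-D3(BJ)/def2-SVP in the gas phase. The blind forecast of 25.5 kcal/mol for the barrier in electronic energy above the minimum at the reactant end of the path at ωB97M-V/def2-TZVP//B3LYP-D3(BJ)/def2-SVP in the gas phase lies 3.1 kcal/mol under the calculated value.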